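I need the bonds that are made and broken in `CC(C)(C)[C@@H:7]1[C:2](C)=[CH:9][O:8]1>>CC(C)(C)/[CH:7]=[C:2](\C)[CH:9]=[O:8]`. O8-C7 breaks. That takes the ring apart. C2-C7 rises to a double bond. O8-C9 rises to a double bond. C9-C2 drops to a single bond.

Now I read the left side. The reactant holds a four-membered ring. Its members are C7, C2, C9 and O8. C7 carries a tert-butyl group and one hydrogen. C2 carries a methyl group. C9 carries one hydrogen. C2 is the only ring carbon with no hydrogen. O8 is joined to C9 and to C7. The ring double bond lies between C2 and C9.

Now the right side. The ring is gone and I have an open chain. The chain runs from C7 through C2 to C9. C9 now carries a carbonyl oxygen, O8. The methyl group stays on C2. The tert-butyl group stays on C7. Neither group appears among the bonds that change.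

The step drawn here, read from left to right, is a four-electron ring opening of a 2H-oxete.

Three things are open to me: the height of the barrier, the place of the transition state, and the number of stages. I fix my terms before I count anything. For the numbers, energies are given in electronic energy at B3LYP-D3(BJ)/def2-SVP in the gas phase, unless something else is named, and a barrier is counted from the minimum at the reactant end of the path. For the bonds, bond orders are Wiberg bond orders in the IAO basis.

I walk the path from the reactant end. My eye stays on O8-C7, the bond that breaks. At 3% of the stretch of the path in which the bonds change the electronic energy at B3LYP-D3(BJ)/def2-SVP in the gas phase is 10.8 kcal/mol above the minimum at the reactant end of the path, with O8-C7 at 1.63 Å (bond order 0.85).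

Now the top of the climb. Where does the transition state lie? The transition state comes at 53% of the stretch of the path in which the bonds change. How does that place read by the bond changes? Judged by how far the bond changes have come, the transition state is central. And O8-C7 at that point? At 53% of the stretch of the path in which the bonds change the electronic energy at B3LYP-D3(BJ)/def2-SVP in the gas phase is 25.5 kcal/mol above the minimum at the reactant end of the path, with O8-C7 at 2.02 Å (bond order 0.49).

How high is the barrier? The calculation finds a barrier in electronic energy above the minimum at the reactant end of the path at B3LYP-D3(BJ)/def2-SVP in the gas phase that comes to 25.5 kcal/mol. Beside it stands a barrier in electronic energy above the minimum at the reactant end of the path at ωB97M-V/def2-TZVP//B3LYP-D3(BJ)/def2-SVP in the gas phase that comes to 28.6 kcal/mol.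

How many stages does the path have? The path has a single stage.

I go on toward the product end. Back to O8-C7. At 76% of the stretch of the path in which the bonds change the electronic energy at B3LYP-D3(BJ)/def2-SVP in the gas phase is 20.7 kcal/mol above the minimum at the reactant end of the path, with O8-C7 at 2.19 Å (bond order 0.23). At 76% of that stretch the path is not yet at its end: the energy there lies 42.3 kcal/mol above the minimum at the product end of the path. The calculation gives a -21.6 kcal/mol reaction energy in electronic energy between the minima at the two ends of the path at B3LYP-D3(BJ)/def2-SVP in the gas phase.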